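Here is the reaction, and with it the forecaster's first thought: `c1cc(COC)cc(c1)COc1c2-c(nc([nH]1)NC(=O)c1ccc(-[c:7]3[n:3][n:8][c:5]([n:4][n:9]3)C)cc1)ncn2.[CH:2](=[CH2:10])OC>>[N:8]1=[N:3][C@@:7]2(c3ccc(C(Nc4nc5-c(ncn5)c([nH]4)OCc4cc(COC)ccc4)=O)cc3)[N:9]=[N:4][C@:5]1(C)[C@@H:2](OC)[CH2:10]2`. The forecaster thought of the tetrazine ring as an electron-poor partner that would take up the methyl vinyl ether across its two ring carbons, C7 and C5. The forecaster had the drawings, the bonds that change, the method and what was asked, but no number.

Before going on, read the drawing with me. C7, N3, N8, C5, N4 and N9 make up the six-membered ring; C7 carries the aryl ring and C5 the methyl group. In the alkene, C2 bears the methoxy group and C10 is the methylene end. Two bonds form, C7-C10 and C5-C2, and in the product N3-N8 and N4-N9 are drawn as double bonds, while the alkene bond C10-C2 and the ring bonds C7-N3, C7-N9, N8-C5 and C5-N4 end as single bonds.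

Which new bond should be the shorter one at the saddle point? The forecaster reasoned that the methoxy group would donate into the alkene and concentrate nucleophilic character on C10. It reasoned that C2 would develop partial cationic character, stabilised by the oxygen. C10 should then attack C7, and the forecaster argued that the aryl ring and its amide could help delocalise charge there. C5 bears the methyl group, and the forecaster expected that group to hold back the approach of C2. So you would look for a short C7-C10 contact and a clearly longer C5-C2 contact.

And the barrier? The forecaster judged that a low-lying acceptor orbital would make the tetrazine a strong partner for an enol ether. It reasoned that the methyl and aryl groups would leave this tetrazine less activated than one with strongly withdrawing groups on both carbons. It also assumed that electronic energy from separated molecules in the gas phase would carry no entropy cost, and that dispersion attraction should lower the value.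

Now to the calculation.

In kind, the step is a cycloaddition of an alkene to a tetrazine, as far as the bicycle that still holds nitrogen.

The source of both geometries and energies is OrbMol v2, a neural network potential. The potential imitates ωB97M-V with def2-TZVPD. Energies and geometries both include a correction from a small network taught on like steps at the potential's target DFT level.

Throughout, the zero is the separate molecules, with gas-phase electronic energy.

Take the bond at C7. How close do C7 and C10 come? The saddle point shows C7-C10 of length 2.00 Å in the transition structure, beside C7-C10 at 1.55 Å at the product end. The blind guess of 2.05 Å for C7-C10 in the transition state is 0.05 Å longer than the calculated value.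

Now the second new bond. Here you find C5-C2 of length 2.22 Å in the transition state, beside C5-C2 of length 1.56 Å at the path's product end. The blind forecast of 2.40 Å for C5-C2 at the transition state is 0.18 Å longer than the calculated value. Put the two side by side: C5-C2 at the transition state, 2.22 Å, is longer than C7-C10, 2.00 Å.

How far have the bonds changed? The charges and the Wiberg bond orders come from GFN2-xTB. The two new bonds appear as C7-C10 with a bond order of 0.40 at the transition state and C5-C2 with a bond order of 0.24. The alkene bond shows C10-C2 with a bond order of 1.44. At C7, the ring bonds to nitrogen show C7-N3 with a bond order of 1.19 and C7-N9 with a bond order of 1.18. At C5, you read N8-C5 with a bond order of 1.25 and C5-N4 with a bond order of 1.25. The two nitrogen pairs stand at N3-N8 with a bond order of 1.54 and N4-N9 with a bond order of 1.55.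

What about charge? The substrate has taken up electron density at the saddle point, and the methyl vinyl ether has given up electron density at the saddle point.

Then the energies. Comparing the two sides of the step, the calculation arrives at a reaction energy of -17.1 kcal/mol between the separate, relaxed molecules of the two sides. How high is the climb? The answer is a barrier of 14.7 kcal/mol. The blind guess of 10.0 kcal/mol for the barrier lies 4.7 kcal/mol under the calculated value. The barrier is that of a single starting conformer.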